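Take the bonds that have to be made and broken in `CC(=O)[N-:6]/[N+:4](C)=[N:5]/C1CC1.C[CH:8]=[CH2:7]>>CC(=O)[N:6]1[N:4](C)[N:5](C2CC2)[CH2:7][C@@H:8]1C`. Two bonds form, N5-C7 and N6-C8. No drawn bond breaks outright: N5-N4 drops to a single bond, and C7-C8 drops to a single bond. Read the labels with care. N6 carries the formal negative charge and the acetyl group, N4 carries the formal positive charge and a methyl group, and N5 carries the cyclopropyl group. On the alkene, C8 bears the methyl group and C7 is the methylene end. In the product, N6, N4, N5, C7 and C8 make up one ring of five atoms. As drawn, from left to right, this step is a 1,3-dipolar cycloaddition of an azimine to an alkene. The transition state of this step is exo.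

Where does the geometry come from? The saddle point and the minima on both sides were optimised at B3LYP-D3(BJ)/def2-SVP, and every other level you meet today is a single point on those geometries. The level is B3LYP-D3(BJ)/def2-SVP in the gas phase and the energies are given in electronic energy, unless something else is named; a barrier is counted from the separated molecules. Now you can ask two things. How far does the barrier differ from level to level? And what happens to the reaction energy?

Begin with the shifts. Take the next level, on the same basis set. Going from B3LYP-D3(BJ)/def2-SVP to B3LYP/def2-SVP//B3LYP-D3(BJ)/def2-SVP, in electronic energy in the gas phase, raises the barrier, counted from the separated molecules, by 9.5 kcal/mol. And if you swap the basis set? Going from B3LYP-D3(BJ)/def2-SVP to B3LYP-D3(BJ)/6-31G(d)//B3LYP-D3(BJ)/def2-SVP, in electronic energy in the gas phase, moves the barrier, counted from the separated molecules, by 0.1 kcal/mol, which counts as about the same. What about a different functional on that same basis set? Going from B3LYP-D3(BJ)/def2-SVP to M06-2X/6-31G(d)//B3LYP-D3(BJ)/def2-SVP, in electronic energy in the gas phase, raises the barrier, counted from the separated molecules, by 2.1 kcal/mol. Two further levels remain, each with its own functional and basis set. Going from B3LYP-D3(BJ)/def2-SVP to ωB97M-V/def2-TZVP//B3LYP-D3(BJ)/def2-SVP, in electronic energy in the gas phase, raises the barrier, counted from the separated molecules, by 6.2 kcal/mol. Going from B3LYP-D3(BJ)/def2-SVP to ωB97X-D/6-311+G(d,p)//B3LYP-D3(BJ)/def2-SVP, in electronic energy in the gas phase, raises the barrier, counted from the separated molecules, by 5.0 kcal/mol.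

Now for the barriers themselves, level by level. With the saddle point and the minima on both sides kept as optimised at B3LYP-D3(BJ)/def2-SVP, the barrier in electronic energy above the separated molecules in the gas phase comes to 6.7 kcal/mol at B3LYP-D3(BJ)/def2-SVP, 16.2 kcal/mol at B3LYP/def2-SVP, 6.8 kcal/mol at B3LYP-D3(BJ)/6-31G(d), 8.8 kcal/mol at M06-2X/6-31G(d), 12.9 kcal/mol at ωB97M-V/def2-TZVP and 11.7 kcal/mol at ωB97X-D/6-311+G(d,p).

What about the two ends of the step? For the reaction energy, the calculation starts from a reaction energy of -49.3 kcal/mol in electronic energy between the separate, relaxed molecules of the two sides at B3LYP-D3(BJ)/def2-SVP in the gas phase. Beside it stand a reaction energy of -39.7 kcal/mol in electronic energy between the separate, relaxed molecules of the two sides at B3LYP/def2-SVP//B3LYP-D3(BJ)/def2-SVP in the gas phase and a reaction energy of -48.4 kcal/mol in electronic energy between the separate, relaxed molecules of the two sides at B3LYP-D3(BJ)/6-31G(d)//B3LYP-D3(BJ)/def2-SVP in the gas phase. Then comes a reaction energy of -57.5 kcal/mol in electronic energy between the separate, relaxed molecules of the two sides at M06-2X/6-31G(d)//B3LYP-D3(BJ)/def2-SVP in the gas phase. Closing the series are a reaction energy of -52.2 kcal/mol in electronic energy between the separate, relaxed molecules of the two sides at ωB97M-V/def2-TZVP//B3LYP-D3(BJ)/def2-SVP in the gas phase and a reaction energy of -52.7 kcal/mol in electronic energy between the separate, relaxed molecules of the two sides at ωB97X-D/6-311+G(d,p)//B3LYP-D3(BJ)/def2-SVP in the gas phase.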